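`CCC(=O)c1ccccc1-[c:1]1[n:3][n:2][n:4](C)[n:7]1`

The ring carbon C1 carries a benzene ring, the next carbon of that benzene ring carries a propanoyl group, and the ring nitrogen N4 carries a methyl group: `CCC(=O)c1ccccc1-[c:1]1[n:3][n:2][n:4](C)[n:7]1>>CCC(=O)c1ccccc1[C:1]#[N+:7][N-:4]C.[N:3]#[N:2]`. The step drawn here, read from left to right, is a loss of dinitrogen from a 2,5-disubstituted tetrazole to a nitrile imine.

The left side holds one molecule and the right side holds two. The reactant consists of two rings joined by one carbon-carbon bond. Its five-membered ring holds one carbon and four nitrogens. Going round from C1, the ring atoms run N3, N2, N4, N7 and back to C1. C1 therefore has N3 and N7 as its ring neighbours, and its third link goes to the benzene ring. N4 stands between N2 and N7 and bears the methyl group, while N2, N3 and N7 carry no substituent. The propanoyl group is a ketone with an ethyl chain, and it stands on the benzene carbon next to the one bonded to C1. The benzene ring, the ketone and its ethyl chain appear unchanged on the right-hand side.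

Two bonds of the five-membered ring break: C1-N3 and N4-N2. Those two breaks release N2 and N3 from the ring as a separate molecule of dinitrogen, in which N2-N3 is a triple bond. The remaining atoms of the ring form an open chain running from C1 through N7 to N4. In that chain, C1-N7 is drawn as a triple bond, with C1 bearing the benzene ring. N7 bears a formal positive charge, and N4 bears a formal negative charge along with its methyl group.

Counted from the reactant at its lowest located minimum; in this class one molecule passes through the saddle point; all at B3LYP-D3(BJ)/def2-SVP, geometries and harmonic frequencies too, as an ideal gas at 298.15 K and 1 atm. Added here are the changes in zero-point energy and thermal enthalpy and the entropy term, which is minus the temperature times the change in entropy. The barrier goes from 45.4 kcal/mol in electronic energy to 40.1 kcal/mol in free energy: by -5.3 kcal/mol. One molecule keeps its translation and nearly all its rotation: the entropy term alone comes to -2.3 kcal/mol. In the 197 reactions counted for this class the median correction is -4.7 kcal/mol, four in five from -5.0 kcal/mol to -4.1 kcal/mol; here it lies under that range. A margin of 0.6 kcal/mol around the electronic barrier less 4.7 kcal/mol took in at least four in five of these reactions: keep it for a further reaction. Here: 40.7 kcal/mol with the median correction, 40.1 kcal/mol by the calculation: 0.6 kcal/mol apart, inside the margin; the margin is the longer of that range's two sides from the median, so a reaction beyond the end nearer the median can still lie inside it.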